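How far can the median barrier of a class of reactions stand in for the barrier of one of its members? The question is put below to one reaction, starting from its drawn structures. The reactant `[H]/N=[C:4](\[CH:5]=[C:7](C)C)[NH:8]C` is an open chain. C4 carries an imine nitrogen by a double bond, the methylamino nitrogen N8 by a single bond, and the carbon C5. C5 is drawn with a double bond to C7, and C7 bears two methyl groups. In the product `[H]/N=[C:4]1\[CH-:5][C:7](C)(C)[N@H+:8]1C`, N8 is bonded to C7 as well as to C4, so a ring of four atoms has closed: C4, C5, C7 and N8. One bond forms, N8-C7, and the drawings show no bond that breaks. C7-C5 drops to a single bond. N8 keeps its hydrogen and its methyl group and now has four bonds, so it is drawn with a positive formal charge; C5 is drawn with the negative one. The product is thus a species with separated formal charges inside a small ring.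

What does it cost to reach this ring? For the energies, what follows is electronic energy at ωB97M-V/def2-TZVP on geometries from B3LYP-D3(BJ)/def2-SVP in the gas phase wherever nothing else is named, with each barrier counted from the minimum at the reactant end of the path. For the closure the calculation finds a barrier of 57.9 kcal/mol in electronic energy above the minimum at the reactant end of the path at ωB97M-V/def2-TZVP//B3LYP-D3(BJ)/def2-SVP in the gas phase. The product end of the path is reached with a reaction energy of 42.6 kcal/mol in electronic energy between the minima at the two ends of the path at ωB97M-V/def2-TZVP//B3LYP-D3(BJ)/def2-SVP in the gas phase. As for the place of the saddle point on the path, this is a central transition state.

What could have been said of this barrier from related reactions alone, and which reactions count as related? The members of the class share this much: N8-C7 forms, and C7-C5 and C4-C5 and N8-C4 change their bond order, from one reactant molecule, in the RGD1 data set, computed anew at B3LYP-D3(BJ)/def2-SVP. Nothing else is shared by rule. The numbers of the class are counted over 33 of the reactions of this class from the RGD1 data set that we have computed anew, drawn by lot, each with a path of our own that joins its two ends. Over these reactions the count yields a median barrier of the class of 62.9 kcal/mol in electronic energy above the minimum at the reactant end of the path. At the bottom of the spread stands a 10th-percentile barrier of the class of 50.2 kcal/mol. The reaction energies of the same set have a median reaction energy of the class of 52.7 kcal/mol in electronic energy. The median is a property of the set and is not this reaction's barrier. How well does it serve for the present closure? Here the class card's estimate of 64.0 kcal/mol for the barrier in electronic energy above the minimum at the reactant end of the path at ωB97M-V/def2-TZVP//B3LYP-D3(BJ)/def2-SVP in the gas phase, made without this reaction, came out 6.1 kcal/mol too high. How reliable is such an estimate over the set itself? The test by omission returns a mean absolute error of 12.5 kcal/mol for the card's own estimate of the barrier in electronic energy (the median of the other members), each member left out in turn.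

The same question can be asked of the geometry. How long is the forming bond at the saddle points of the set? The count has a median N8-C7 length of 1.84 Å at the transition states of the class, between a 10th-percentile N8-C7 length of 1.74 Å and a 90th-percentile N8-C7 length of 1.94 Å. For the present reaction, the class card's estimate of 1.84 Å for N8-C7 at the transition state, made without this reaction, came out 0.12 Å too short. The optimised saddle point of this closure has N8-C7 at 1.96 Å at the transition state.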